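`C[C@@H:9]1[N:8]=[N:2][CH2:7][CH:5]=[C:1]1Cc1ccccc1>>C/[CH:9]=[C:1](\Cc1ccccc1)[CH:5]=[CH2:7].[N:8]#[N:2]`

`C[C@@H:9]1[N:8]=[N:2][CH2:7][CH:5]=[C:1]1Cl>>C/[CH:9]=[C:1](\Cl)[CH:5]=[CH2:7].[N:8]#[N:2]`

The pair shown is made of two reactions of a single class: from left to right as drawn, a retro-Diels-Alder loss of dinitrogen from a 3,6-dihydropyridazine to a diene each time.

Both the benzyl member and the chloro member have one molecule on the left-hand side, a six-membered ring with two neighbouring nitrogen atoms, and two molecules on the right-hand side, dinitrogen and an open-chain diene. The ring atoms, taken in sequence, are C1, C9, N8, N2, C7 and C5. Two bonds break, C9-N8 and C7-N2, and the ring is gone on the right-hand side. N2-N8 rises from a double to a triple bond. C9-C1 and C5-C7 each rise to a double bond, and C1-C5 drops to a single bond. The right-hand side joins no pair of atoms that was unbonded on the left-hand side. The one group that is changed stands on C1: a methylene carbon bearing a phenyl ring in the benzyl member, a chlorine atom in the chloro member. On the left-hand side, C1 is a ring carbon doubly bonded to C5; on the right-hand side, it is an inner carbon of the diene doubly bonded to C9. The group therefore sits on an atom whose own bonds to C9 and C5 both change. C9, which carries the broken bond to N8, is one bond from C1, and C7, which carries the broken bond to N2, is two bonds from C1.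

Either member's reaction energy is a difference between the separate, relaxed molecules of the two sides: right-hand side less left-hand side; only the level changes; the reaction energies stay electronic and in the gas phase; lower means further towards the negative; at 1.0 kcal/mol or less apart, two reaction energies are too close to call; the structures of reactants and products were optimised once, at B3LYP-D3(BJ)/def2-SVP, and both levels use them.

The benzyl member's reaction energy at B3LYP-D3(BJ)/def2-SVP amounts to -30.3 kcal/mol, the chloro member's to -33.9 kcal/mol: the chloro member is lower in reaction energy by 3.6 kcal/mol.

The benzyl member has a reaction energy of -36.4 kcal/mol at B3LYP-D3(BJ)/def2-TZVP, the chloro member one of -39.3 kcal/mol, so that the chloro member lies 2.9 kcal/mol lower.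

The chloro member's reaction energy less the benzyl member's equals the energy of an exchange on paper, in which the chloro member's reaction runs forwards and the benzyl member's backwards.

The step from B3LYP-D3(BJ)/def2-SVP to B3LYP-D3(BJ)/def2-TZVP changes the reaction energy of the benzyl member by -6.1 kcal/mol and that of the chloro member by -5.4 kcal/mol; the difference between the two changes by 0.7 kcal/mol, from -3.6 kcal/mol to -2.9 kcal/mol.

In this class, where 315 pairs of 253 reactions are counted, the median sizes are 6.1 kcal/mol for the shift of a reaction energy and 0.3 kcal/mol for the change of a difference; in eight pairs out of ten the change stays at 0.7 kcal/mol or less; a lower member can be named at B3LYP-D3(BJ)/def2-SVP in 240 pairs: at B3LYP-D3(BJ)/def2-TZVP the same member is lower in 224, the other in none, and the call is too close in 16; this pair is part of that count.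

If a further pair from the class is to be judged, carry the difference at B3LYP-D3(BJ)/def2-SVP over unchanged; eight times out of ten the difference at B3LYP-D3(BJ)/def2-TZVP lies within 0.7 kcal/mol of that; of the 240 ranked pairs the ranking survives in 224; for a single reaction energy the median shift is 6.1 kcal/mol, two times the difference's 0.3 kcal/mol or more; the accuracy of either level is not what these counts test.

The rule, applied to this pair, misses by 0.7 kcal/mol, within the 0.7 kcal/mol allowed; at B3LYP-D3(BJ)/def2-SVP as at B3LYP-D3(BJ)/def2-TZVP, the lower reaction energy belongs to the chloro member.

How often such an estimate holds was counted on some computed cases of the class; for further cases it may hold less often.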